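The forecaster could see the two structures, the list of bonds that change, the level of theory and the medium; it could see no number of the calculation. Partner A is `[H]/N=C\[C:2]([CH3:6])=[CH:5]\N`, which bears C2, C5, C6 and H6, and partner B is `[CH2:3]=[CH:1]O`, which bears C1 and C3. In partner A, C2 carries the methyl carbon C6 and the imine group and is doubly bonded to C5, which carries an amino group. C6 holds three hydrogens, and H6 is the one that moves. In partner B, C1 carries a hydroxyl group and is doubly bonded to the methylene end C3. Two bonds form and one breaks: C5-C1 forms, C3-H6 forms and C6-H6 breaks. C2-C6 rises to a double bond. C5-C2 drops to a single bond, and C1-C3 drops to a single bond. The drawn product has a methylene end at C6, and C1 still carries its hydroxyl group while C3 is now a methyl carbon.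

The forecaster reasoned that the step was a thermal ene reaction. It reasoned that partner A offered the ene unit with H6 on its methyl carbon and that partner B served as the enophile. The forecaster argued that the amino group on C5 made partner A electron-rich and that the imine group was only a weak acceptor. The forecaster judged that the hydroxyl group on C1 also pushed electron density into its double bond. It concluded that both partners were donors and that the pairing was poor. The forecaster assumed that ene reactions ran fastest with a strongly electron-poor enophile. Polar stabilization of the transition state should therefore be slight. A methyl hydrogen was mistakenly thought to be a relatively unactivated one to transfer, though this one is allylic. The forecaster mistook C5 for the nucleophilic terminus, which in this enamine is C2, and so thought that C5 would give some relief but no dramatic drop. The barrier should therefore exceed those of activated enophiles. For the geometry the forecaster pictured a partly formed carbon-carbon bond and a hydrogen between donor and acceptor carbon. The forecaster expected C5-C1 to be somewhat long with a slightly mismatched partner. The transfer of H6 from C6 should be moderately advanced. The forecaster expected a central transition state.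

Now the computed path. The path has a single stage, and its saddle point has a single imaginary frequency of 1218i cm-1. At that saddle point C5, C1, C3, H6, C6 and C2 form a ring of six atoms. Three bonds carry the imaginary mode. Of the stretching of the three forming and breaking bonds in the imaginary mode, C6-H6 makes up 50%, and of the stretching of the three forming and breaking bonds in the imaginary mode, C3-H6 makes up 49%. Of the stretching of the three forming and breaking bonds in the imaginary mode, C5-C1 makes up 1%.

The scale for the new carbon-carbon bond is C5-C1 at 1.56 Å at the product end of the path. The computed geometry has C5-C1 at 2.35 Å at the transition state. The forecast of 2.15 Å for C5-C1 was 0.20 Å too short. The bond that breaks begins as C6-H6 at 1.10 Å at the reactant end of the path. Next comes C6-H6 at 1.49 Å at the transition state. The forecast of 1.35 Å for C6-H6 was 0.14 Å too short. For the bond that H6 forms to C3, the calculation has C3-H6 at 1.33 Å and C3-H6 at 1.10 Å at the product end of the path.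

The look of the transition state is a question of bond orders. The bond orders are of Wiberg's kind, in the IAO basis and the charges are IAO charges, at B3LYP-D3(BJ)/def2-SVP. The three forming and breaking bonds show a bond order of 0.30 for C5-C1 at the transition state, a bond order of 0.53 for C3-H6 and a bond order of 0.39 for C6-H6. The carbon skeleton shows a bond order of 1.30 for C2-C6, a bond order of 1.38 for C5-C2 and a bond order of 1.35 for C1-C3. How far has each of the first three come? C5-C1 has covered 32% of the way to its product bond order. C3-H6 has covered 56% of the way to its product bond order, and C6-H6 has covered 59% of the way to its product bond order. The three forming and breaking bonds have made 49% of their change in bond order on average, and the calculation reports a synchronicity of 0.83 at the transition state. The blind forecast that the transition state would be central holds: this is a central transition state.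

What remains is the cost of reaching this structure. What follows is electronic energy at ωB97M-V/def2-TZVP on geometries from B3LYP-D3(BJ)/def2-SVP in the gas phase wherever nothing else is named, with each barrier counted from the complex of the two partners. Each partner must change its shape on the way to the saddle point. The electronic distortion energy of partner A at B3LYP-D3(BJ)/def2-SVP in the gas phase, 45.3 kcal/mol, is larger than that of partner B, 17.0 kcal/mol. The 45.3 kcal/mol of electronic energy to distort partner A, the 17.0 kcal/mol of electronic energy to distort partner B and the electronic interaction energy of -26.3 kcal/mol between them add up to the barrier of 36.0 kcal/mol in electronic energy above the separated molecules at B3LYP-D3(BJ)/def2-SVP in the gas phase. Beside it stands a barrier of 38.9 kcal/mol in electronic energy above the complex of the two partners at B3LYP-D3(BJ)/def2-SVP in the gas phase. One caution: in a basis of this size each partner borrows the other's basis functions once the two are close, which lowers the complex and the transition state by a few kcal/mol against the separated molecules (basis-set superposition). Across the whole step, the calculation gives a reaction energy of -13.2 kcal/mol in electronic energy between the minima at the two ends of the path at ωB97M-V/def2-TZVP//B3LYP-D3(BJ)/def2-SVP in the gas phase. The height of the barrier is the last item. One value is a barrier of 44.0 kcal/mol in electronic energy above the complex of the two partners at M06-2X/def2-TZVP//B3LYP-D3(BJ)/def2-SVP in the gas phase. The reference value is a barrier of 45.4 kcal/mol in electronic energy above the complex of the two partners at ωB97M-V/def2-TZVP//B3LYP-D3(BJ)/def2-SVP in the gas phase. The blind forecast of 33.0 kcal/mol for the barrier in electronic energy above the complex of the two partners at ωB97M-V/def2-TZVP//B3LYP-D3(BJ)/def2-SVP in the gas phase was 12.4 kcal/mol too low.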